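What can be read off before any number? The reaction as drawn is `O=c1n2c3c(c4c(OC)c([c:8]cc42)OC[CH:3]=[CH2:9])ccnc3cc1>>O(c1c2c(n3c(=O)ccc4c3c2ccn4)c[c:8]2c1OC[CH:3][CH2:9]2)C`. C8 is a ring carbon that bears the unpaired electron, and its neighbour on the ring carries the ether oxygen of the allyl group. The next ring carbon carries a methoxy group. C9 is the methylene end of the allyl double bond, and C3 is its other alkene carbon.

As drawn, the step is a six-membered ring closure by an aryl radical on an allyl group.

What has to change? One bond forms, C9-C8, and C9-C3 falls to a single bond.

What could be argued from the structures alone? The forecaster reasoned that an aryl radical should be very reactive. It reasoned that turning the weak alkene pi bond into a strong carbon-carbon bond should release much energy. The forecaster concluded that the transition state should be early. The forecaster judged that the main cost would be geometric. It reasoned that the short tether should make it hard for C8 to approach C9. Freezing the rotations of the allyl chain would add an entropy cost. It expected the forming C9-C8 bond to stay long, though the tight ring should require a reasonably close approach.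

How long is the forming bond? The computed structure shows C9-C8 at 2.33 Å in the transition state. The guess of 2.30 Å for C9-C8 was 0.03 Å too short.

And what does the alkene bond show? Side by side, the computation shows C9-C3 of length 1.32 Å in the path's first minimum, C9-C3 at 1.34 Å in the transition structure and C9-C3 at 1.49 Å at the path's product end.

How high does the barrier lie? For the energies, gas-phase free energy (298 K and 1 atm, low modes after Grimme) is meant, measured from the starting minimum. Energies and geometries come from the neural network potential OrbMol v2. The computation finds a 7.2 kcal/mol barrier. The blind guess of 9.5 kcal/mol for the barrier lay 2.3 kcal/mol too high. The barrier belongs to one starting conformer.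

What of the product, with the new bond in place and the unpaired electron on C3? The balance of the step is a reaction energy of -36.7 kcal/mol from one end of the path to the other. The potential was built to copy ωB97M-V with def2-TZVPD.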